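Student: In `C=C(OC/C=C/[N+](=O)[O-])N(C)C`, which bonds change on the way to `C=C[C@@H](CC(=O)N(C)C)[N+](=O)[O-]`, and how does the molecule get from one to the other?

Tutor: Let us begin with what the drawing shows, using the labelled form `CN(C)[C:9](=[CH2:4])[O:5][CH2:1]/[CH:7]=[CH:6]/[N+](=O)[O-]`. C9 carries a dimethylamino group, a double bond to the methylene carbon C4, and the oxygen O5. O5 is joined to the methylene carbon C1. C1 is joined to C7, and C7 has a double bond to C6, the carbon that bears the nitro group. Going round, the chain C4, C9, O5, C1, C7, C6 has six atoms, and its two ends, C4 and C6, are unconnected in the reactant.

Now the product, `CN(C)[C:9]([CH2:4][C@@H:6]([N+](=O)[O-])[CH:7]=[CH2:1])=[O:5]`. The bond C4-C6 forms, and O5-C1 breaks. C9-O5 rises to a double bond, so the dimethylamino group ends up on an amide carbonyl. C1-C7 rises to a double bond, giving a vinyl group. C4-C9 drops to a single bond, and C7-C6 drops to a single bond. C6 keeps its nitro group and becomes a stereocentre. At the transition state the reacting atoms form a ring of six atoms, in the boat shape.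

That leaves the questions which the drawing does not settle. How high is the barrier? Where on the path does the transition state lie? How does the path run, in how many stages? And where does each of the two sigma bonds reach the middle of its change?

Two conventions before we walk: by bond order is meant the Wiberg bond order in the IAO basis, and unless something else is named, an energy here is an electronic energy at B3LYP-D3(BJ)/def2-SVP in the gas phase, and a barrier is counted from the minimum at the reactant end of the path.

Start near the reactant end and look at the distance between the two chain ends and at the ether bond: at 4% of the stretch of the path in which the bonds change the electronic energy at B3LYP-D3(BJ)/def2-SVP in the gas phase is 6.9 kcal/mol above the minimum at the reactant end of the path, with C4-C6 at 2.90 Å (bond order 0.03), O5-C1 at 1.47 Å (0.89).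

Next, look for the top of the profile. In the calculation, the transition state comes at 46% of the stretch of the path in which the bonds change, and judged by how far the bond changes have come, the transition state is early. The climb to that point comes out as a barrier of 18.0 kcal/mol in electronic energy above the minimum at the reactant end of the path at B3LYP-D3(BJ)/def2-SVP in the gas phase. A single-point energy on the same geometries yields a barrier of 25.3 kcal/mol in electronic energy above the minimum at the reactant end of the path at ωB97M-V/def2-TZVP//B3LYP-D3(BJ)/def2-SVP in the gas phase.

As for the course of the profile, the path has a single stage. For the two sigma bonds taken one by one, O5-C1 reaches half of its change at 47% of the stretch of the path in which the bonds change, and C4-C6 reaches half of its change at 60% of that stretch.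

Finally, move on to the product side and look again at the same two distances, the carbon-carbon contact and the carbon-oxygen separation: at 73% of the stretch of the path in which the bonds change the electronic energy at B3LYP-D3(BJ)/def2-SVP in the gas phase is 4.9 kcal/mol above the minimum at the reactant end of the path, with C4-C6 at 2.05 Å (bond order 0.68), O5-C1 at 2.19 Å (0.13).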